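`O=C1CC[N+:7](=[CH2:9])[N-:1]1.COC(=O)C[C:4]#[CH:5]>>COC(=O)C[C:4]1=[CH:5][N:1]2C(=O)CC[N:7]2[CH2:9]1`

`O=C1CC[N+:7](=[CH2:9])[N-:1]1.Fc1c(F)c(F)c([C:4]#[CH:5])c(F)c1F>>O=C1CC[N:7]2[CH2:9][C:4](c3c(F)c(F)c(F)c(F)c3F)=[CH:5][N:1]12`

Taken from left to right as drawn, each of the two reactions is a 1,3-dipolar cycloaddition of an azomethine imine to an alkyne.

The single change between the two structures is the group on C4: a methylene carbon bearing an ester group in the (methoxycarbonyl)methyl member, a ring of six carbon atoms bearing five fluorine atoms in the pentafluorophenyl member. The left-hand side of both reactions holds the same five-membered ring, built from N1, N7, two methylene carbons and a carbonyl carbon. N7 bears a positive formal charge and a double bond to the exocyclic carbon C9, and N1 bears a negative formal charge. Beside this molecule stands a terminal alkyne with the triple bond C4-C5 and a hydrogen on C5. The right-hand side of each reaction is one bicyclic molecule with no formal charges. Two bonds form, C9-C4 and N1-C5, and they close a new five-membered ring of N1, C5, C4, C9 and N7, which shares N1 and N7 with the ring of the left-hand side. C9-N7 drops to a single bond, and C4-C5, triple on the left, is a double bond on the right. The changed group stands directly on C4, an atom whose bonds change, on both sides. In the (methoxycarbonyl)methyl member, the methylene carbon separates the ester group from C4. In the pentafluorophenyl member, a ring carbon is bonded to C4, and the fluorine atoms stand on the other five ring carbons.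

The four reaction energies are computed at B3LYP-D3(BJ)/def2-SVP for the gas phase; two reaction energies within 1.0 kcal/mol of each other are too close to call; otherwise the more negative one is named as the lower; reactants and products keep the structures optimised at B3LYP-D3(BJ)/def2-SVP, where their harmonic frequencies are computed as well; a reaction energy is, for both members, the difference between the separate, relaxed molecules of the two sides, left-hand side subtracted from right-hand side; free energy is meant at 298.15 K, with each molecule as an ideal gas at 1 atm; a product that is one molecule has less free motion than the two reactants had, and only the free energy counts that loss of entropy. In electronic energy, -63.0 kcal/mol is computed as the reaction energy of the (methoxycarbonyl)methyl member, -64.4 kcal/mol as that of the pentafluorophenyl member; the difference comes to 1.4 kcal/mol, and the lower value belongs to the pentafluorophenyl member. In free energy the reaction energy of the (methoxycarbonyl)methyl member is -44.7 kcal/mol and that of the pentafluorophenyl member -46.1 kcal/mol; the pentafluorophenyl member's reaction energy is the lower of the two, by 1.4 kcal/mol. Subtracting the (methoxycarbonyl)methyl member's reaction energy from the pentafluorophenyl member's gives the energy of a formal exchange: the pentafluorophenyl member's reaction forwards, the (methoxycarbonyl)methyl member's backwards. Between electronic energy and free energy the shifts in reaction energy are +18.3 kcal/mol for the (methoxycarbonyl)methyl member, +18.3 kcal/mol for the pentafluorophenyl member; the difference is -1.4 kcal/mol both times: unchanged to the tenth. Within the class (263 counted pairs from 257 reactions), the median shift of a reaction energy is 18.0 kcal/mol in size, the median change of a difference 0.5 kcal/mol; eight in ten differences change by 1.0 kcal/mol or less; of 197 pairs with a lower member in electronic energy, that member is still the lower in free energy in 194, the other one in none, and the call is too close in 3; the pairs counted for the class include this pair. In the case of one more pair from this class, the difference in free energy can be put equal to the one in electronic energy, a rule that is off by 1.0 kcal/mol or less eight times out of ten; of the 197 ranked pairs the ranking survives in 194; one reaction energy alone shifts by 18.0 kcal/mol in the median, at least double the 0.5 kcal/mol of a difference; whether the harmonic treatment is right in itself, these counts do not say. In this pair the difference is the same to the tenth at both settings, within the rule's 1.0 kcal/mol; the ranking is the same both times: the pentafluorophenyl member lies lower in electronic energy and in free energy.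

How often such an estimate holds was counted on some computed cases of the class; for further cases it may hold less often.

With the geometries unchanged, a better level, ωB97M-V/def2-TZVP, gives electronic reaction energies of -60.6 kcal/mol for the (methoxycarbonyl)methyl member and -60.8 kcal/mol for the pentafluorophenyl member. By those values the two reaction energies are too close to rank. In free energy, by the same corrections as above, they become -42.3 kcal/mol for the (methoxycarbonyl)methyl member and -42.5 kcal/mol for the pentafluorophenyl member, so there the two reaction energies are too close to rank.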